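`C[C:5](=[CH2:7])[CH-:1][N+:4](c1ccc(C#N)cc1)=[CH2:3]>>C[C:5]1=[CH:1][N:4](c2ccc(C#N)cc2)[CH2:3][CH2:7]1`

`Cc1ccc([N+:4]([CH-:1][C:5](C)=[CH2:7])=[CH2:3])cc1>>Cc1ccc([N:4]2[CH:1]=[C:5](C)[CH2:7][CH2:3]2)cc1`

The two reactions shown share their class: either one, taken from left to right as drawn, is a 1,5-electrocyclisation of a C-vinyl azomethine ylide.

The 4-cyanophenyl member and the 4-methylphenyl member share the same five-atom chain, C3, N4, C1, C5, C7, with a methyl group on C5. On the left-hand side of each stands the open-chain ylide: N4 carries the formal plus charge and a double bond to the methylene carbon C3, its neighbour C1 carries the formal minus charge, and C5 holds a double bond to the methylene end C7. On the right-hand side of each stands a neutral five-membered ring built from those five atoms, with N4 as its one nitrogen. In both members the new bond is C3-C7, joining the two ends of the chain. N4-C3 drops to a single bond, C5-C7 drops to a single bond, and C1-C5 rises to a double bond. Both formal charges are gone on the right-hand side. The one group that is changed is the aryl group on N4: a 4-cyanophenyl ring in the 4-cyanophenyl member, a 4-methylphenyl ring in the 4-methylphenyl member. On both sides that group sits directly on N4, an atom whose bond to C3 changes, with its cyano or methyl group at the ring position opposite N4.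

Both reaction energies are defined alike: the difference between the reactant and the product, each at its lowest located minimum, with the left-hand side subtracted; two reaction energies within 1.0 kcal/mol of each other are too close to call; otherwise the more negative one is named as the lower; neither the kind of energy nor the level changes: each number is an electronic reaction energy at B3LYP-D3(BJ)/def2-SVP; structures are not part of the comparison: reactants and products are the gas-phase ones in both media. For the reaction energy in the gas phase the calculation returns -49.7 kcal/mol for the 4-cyanophenyl member and -44.6 kcal/mol for the 4-methylphenyl member, so that the 4-cyanophenyl member lies 5.1 kcal/mol lower. Taken in a conductor-like polarizable continuum model of acetonitrile, the reaction energy is -50.7 kcal/mol in the 4-cyanophenyl member's case and -44.1 kcal/mol in the 4-methylphenyl member's, so that the 4-cyanophenyl member lies 6.6 kcal/mol lower. The 4-methylphenyl member's reaction energy less the 4-cyanophenyl member's equals the energy of an exchange on paper, in which the 4-methylphenyl member's reaction runs forwards and the 4-cyanophenyl member's backwards. From the gas phase to the conductor-like model of acetonitrile, -1.0 kcal/mol is the shift of the 4-cyanophenyl member's reaction energy and +0.5 kcal/mol that of the 4-methylphenyl member's; with its sign, the difference is +5.1 kcal/mol before and +6.6 kcal/mol after the change, 1.5 kcal/mol apart. For this class the count runs over 122 pairs, which draw on 78 reactions: a reaction energy shifts by 1.8 kcal/mol in the median, a difference by 0.7 kcal/mol (sizes only); eight in ten differences change by 1.5 kcal/mol at most; for the 107 pairs that can be ranked in the gas phase, the ranking in the conductor-like model of acetonitrile is the same in 93, reversed in 1 and too close to call in 13; that count includes this pair. For one more pair from the class, take the difference as it stands in the gas phase and use that value in the conductor-like model of acetonitrile: eight pairs out of ten stay within 1.5 kcal/mol; the ranking is kept in 93 of 107 ranked pairs; single reaction energies are shifted at least twice as much, 1.8 kcal/mol against 0.7 kcal/mol in the median; whether the continuum model is right in itself, these counts do not say. For this pair the rule is off by 1.5 kcal/mol, a miss within the 1.5 kcal/mol that covers eight pairs in ten; in the gas phase as in the conductor-like model of acetonitrile, the lower reaction energy belongs to the 4-cyanophenyl member.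

How often such an estimate holds was counted on some computed cases of the class; for further cases it may hold less often.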